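`C[C:7](=O)[CH:5](C)/[CH:2]=[N:4]/C(N)=O`

C5 carries a methyl group and a hydrogen, and it is bonded to both C7 and C2. C7 is the carbonyl carbon of an acetyl group. C2 is the imine carbon, double-bonded to N4, and N4 bears a carbonyl group with an amino group on it. The reaction as drawn is `C[C:7](=O)[CH:5](C)/[CH:2]=[N:4]/C(N)=O>>C[C:7](=O)[N:4](C(N)=O)/[CH:2]=[CH:5]\C`. In the product as drawn, N4 carries both the acetyl group and its own carbonyl group, and C2 and C5 are joined by a double bond. In the same step C7-N4 forms and C5-C7 breaks; C5-C2 rises to a double bond and C2-N4 drops to a single bond. At the transition state the reacting atoms C5, C2, N4 and C7 form a ring of four atoms.

The forecaster argued that such a ring would give poor overlap for a concerted shift. The forecaster pictured N4 attacking C7 through its lone pair. That attack should push C7 toward a tetrahedral arrangement. C5-C7 should then cleave with its electrons staying on C5 to build the new double bond to C2. The forecaster concluded that C7-N4 would change before C5-C7. The path should therefore run in two stages, addition and then elimination. The transition state should sit centrally on the path. The urea group on N4 should weaken the nucleophilicity of that nitrogen. The forecaster reasoned that this weakness and the four-membered ring would raise the barrier.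

Unless something else is named, an energy here is an electronic energy at B3LYP-D3(BJ)/def2-SVP in the gas phase, and a barrier is counted from the minimum at the reactant end of the path. Bond orders are Wiberg bond orders in the IAO basis.

Where along the path does the transition state lie? The transition state lies at 36% of the stretch of the path in which the bonds change. The blind forecast that the transition state would be central holds: judged by how far the bond changes have come, the transition state is central. The atoms to look at here are C7, N4 and C5. 36% into the stretch of the path in which the bonds change, the electronic energy at B3LYP-D3(BJ)/def2-SVP in the gas phase stands at 42.2 kcal/mol above the minimum at the reactant end of the path; C7-N4 is 1.57 Å long (bond order 0.76), C5-C7 is 1.92 Å long (0.54). The calculation gives a 42.2 kcal/mol barrier in electronic energy above the minimum at the reactant end of the path at B3LYP-D3(BJ)/def2-SVP in the gas phase. Beside it stands a 45.9 kcal/mol barrier in electronic energy above the minimum at the reactant end of the path at ωB97M-V/def2-TZVP//B3LYP-D3(BJ)/def2-SVP in the gas phase. The blind forecast of 35.0 kcal/mol for the barrier in electronic energy above the minimum at the reactant end of the path at B3LYP-D3(BJ)/def2-SVP in the gas phase came out 7.2 kcal/mol too low.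

Do C7-N4 and C5-C7 change together or one after the other? C7-N4 is half changed at 28% of the stretch of the path in which the bonds change, and C5-C7 is half changed at 37% of that stretch. At the transition state, C7-N4 is further along than C5-C7. As to the sequence of these two bonds, the blind forecast that C7-N4 would change before C5-C7 along the path has the numbers leaning its way: they put C7-N4 ahead, though not by enough on every measure for a firm call. The forecast that the path would run in two stages does not hold: the path runs in one stage.

Turning to C7-N4 and C5-C7 once more, 75% into the stretch of the path in which the bonds change, the electronic energy at B3LYP-D3(BJ)/def2-SVP in the gas phase stands at 0.8 kcal/mol above the minimum at the reactant end of the path; C7-N4 is 1.44 Å long (bond order 0.98), C5-C7 is 2.85 Å long (0.02). At 75% of that stretch the path is not yet at its end: the energy there lies 12.6 kcal/mol above the minimum at the product end of the path. The calculation finds a reaction energy in electronic energy between the minima at the two ends of the path at B3LYP-D3(BJ)/def2-SVP in the gas phase that comes to -11.8 kcal/mol.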